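How do I get from these two molecules to a reaction energy for the step that joins them, and what margin do I keep on it?

Start with the groups on the reacting atoms, in the reaction as drawn: `C/[CH:8]=[CH:9]/[CH:7]=[CH:6]/CO.FC(F)(F)[CH:1]=[O:5]>>C[C@@H:8]1[CH:9]=[CH:7][C@H:6](CO)[O:5][C@H:1]1C(F)(F)F`.

The step drawn here, read from left to right, is a hetero-Diels-Alder reaction of a diene with a heterodienophile.

On the left stand two molecules. The first is an open-chain hexadienol with two trans double bonds, C8-C9 and C7-C6, joined through C9-C7. Its end carbon C8 carries a methyl group, and its other end carbon C6 carries a hydroxymethyl group, whose hydroxyl oxygen is a spectator in the drawing. The second molecule is trifluoroacetaldehyde: C1 is its carbonyl carbon and bears the trifluoromethyl group, and O5 is its carbonyl oxygen.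

On the right stands one molecule, a dihydropyran: a ring of six atoms with O5 as its one heteroatom. Two bonds are new there: C8-C1 forms between the methyl-bearing end and the carbonyl carbon, and C6-O5 forms between the hydroxymethyl-bearing end and the carbonyl oxygen. C8-C9 drops to a single bond, C7-C6 drops to a single bond and C1-O5 drops to a single bond, while C9-C7 rises to a double bond. C8, C6 and C1 are stereocentres in the product, each drawn with a defined configuration.

The class is one in which two molecules become one; the two reaction energies told here are taken between the separate, relaxed molecules of the two sides, as the product side's energy less the reactant side's; the geometries, the harmonic frequencies and the energies all come from one level, B3LYP-D3(BJ)/def2-SVP in the gas phase; free energies are for ideal gases at 298.15 K, each species at 1 atm. For this step the calculation gives a reaction energy of -35.9 kcal/mol in electronic energy and of -15.7 kcal/mol in free energy: its correction is +20.2 kcal/mol. +16.2 kcal/mol is the entropy term by itself: two freely moving molecules have become one, which trades translation and rotation for vibration; zero-point energy and thermal enthalpy make up the other +4.0 kcal/mol of the correction. Whatever the class, over 22,021 computed steps in which two molecules become one, the largest with 28 non-hydrogen atoms, the median correction is +18.1 kcal/mol, four in five from +16.1 kcal/mol to +19.7 kcal/mol; without a class to go by, the estimate is the electronic reaction energy plus 18.1 kcal/mol, give or take 2.0 kcal/mol. That count is mostly of cycloadditions, though, and a whole class of any kind can lie outside its margin, often at about 15 kcal/mol. For the 648 steps counted in this class alone the correction has a median of +18.7 kcal/mol and spans +17.1 kcal/mol to +19.4 kcal/mol in four cases of five; this step's own correction lies over that range. The class's rule gives a further step's reaction energy in free energy as its electronic reaction energy plus 18.7 kcal/mol, give or take 1.6 kcal/mol, that range's farthest reach from its median; neither margin says how accurate a reaction energy is at this level: each measures the spread of the correction. For this step the count of molecules alone leads to -17.8 kcal/mol, the calculation to -15.7 kcal/mol: a gap of 2.1 kcal/mol, outside the count's margin of 2.0 kcal/mol. The class's rule, worked likewise: -35.9 kcal/mol plus 18.7 kcal/mol gives -17.2 kcal/mol, 1.5 kcal/mol from the computed -15.7 kcal/mol, inside the class's margin of 1.6 kcal/mol; here the class's rule comes nearer; since the class's margin is the longer side of the class's range, a step beyond the end nearer the median can still lie inside that margin.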